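`[CH:9]#[CH:8].C1CC1O[BH:6]OC1CC1>>C1CC1O[B:6](OC1CC1)[CH:9]=[CH2:8]` is the cyclopropyl member, and `[CH:9]#[CH:8].Clc1cccc(O[BH:6]Oc2cccc(Cl)c2)c1>>Clc1cccc(O[B:6](Oc2cccc(Cl)c2)[CH:9]=[CH2:8])c1` is the 3-chlorophenyl member.

The two reactions shown share their class: either one, taken from left to right as drawn, is a hydroboration of an alkyne by a free monomeric borane, boron and hydrogen adding to one side over four centres.

The single change between the two structures is the group on each oxygen of the borane: a cyclopropyl group in the cyclopropyl member, a 3-chlorophenyl group in the 3-chlorophenyl member. On the left-hand side of each reaction stand two molecules: acetylene, with its carbons C9 and C8, and a borane whose boron B6 carries the hydrogen H6 and two oxygens. On the right-hand side stands one molecule. Two bonds are new there in both members, C9-B6 and C8-H6, and one is gone, B6-H6. C9-C8 is a triple bond on the left-hand side and a double bond on the right-hand side.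

The changed group appears twice in each member, once on each oxygen. It stands on none of the atoms whose bonds change and next to none of them: on both sides of the reaction, an oxygen lies between it and B6. In the cyclopropyl member, that oxygen is bonded to a carbon of a three-membered ring. In the 3-chlorophenyl member, it is bonded to a carbon of a benzene ring, and one ring carbon separates that carbon from the one bearing chlorine.

Right-hand side less left-hand side, taken between the separate, relaxed molecules of the two sides: that is either member's reaction energy; what is compared throughout is the reaction energy at B3LYP-D3(BJ)/def2-SVP in the gas phase; neither kind of energy has structures of its own: structures and harmonic frequencies are those of B3LYP-D3(BJ)/def2-SVP; two reaction energies within 1.0 kcal/mol of each other are too close to call; otherwise the more negative one is named as the lower; the conditions behind a free energy are an ideal gas at 1 atm for each molecule, and 298.15 K; two molecules end as one in both reactions: translation and rotation are given up for vibration, a loss of entropy that the free energy counts and the electronic energy does not.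

For the reaction energy in electronic energy the calculation returns -53.9 kcal/mol for the cyclopropyl member and -56.3 kcal/mol for the 3-chlorophenyl member; the two differ by 2.4 kcal/mol, with the 3-chlorophenyl member the lower.

Taken in free energy, the reaction energy is -39.7 kcal/mol in the cyclopropyl member's case and -40.7 kcal/mol in the 3-chlorophenyl member's: a difference of 1.0 kcal/mol, too close to call.

Subtracting the cyclopropyl member's reaction energy from the 3-chlorophenyl member's gives the energy of a formal exchange: the 3-chlorophenyl member's reaction forwards, the cyclopropyl member's backwards.

From electronic energy to free energy, +14.2 kcal/mol is the shift of the cyclopropyl member's reaction energy and +15.6 kcal/mol that of the 3-chlorophenyl member's; that takes the difference from -2.4 kcal/mol to -1.0 kcal/mol: a change of 1.4 kcal/mol.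

From 50 reactions of this class 75 pairs were formed and counted: the median shift of a reaction energy is 15.7 kcal/mol in size, the median change of a difference 0.5 kcal/mol; eight in ten differences change by 0.8 kcal/mol or less; 50 pairs can be ranked in electronic energy, and in free energy the ranking is unchanged in 47, reversed in none and lost, as too close, in 3; that count includes this pair.

If the pair is a new one of this class, the difference in free energy can be put equal to the one in electronic energy, a rule that is off by 0.8 kcal/mol or less eight times out of ten; of the 50 ranked pairs the ranking survives in 47; one reaction energy alone shifts by 15.7 kcal/mol in the median, at least double the 0.5 kcal/mol of a difference; the counts compare one setting with the other and give no verdict on the harmonic treatment.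

Held against that rule, this pair's difference changes by 1.4 kcal/mol, outside the rule's 0.8 kcal/mol; and a ranking is possible in electronic energy (the 3-chlorophenyl member lower) but not in free energy.

How often such an estimate holds was counted on some computed cases of the class; for further cases it may hold less often.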